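Take what the forecaster had in front of it: the structures of the substrate and the pyranone proline enamine, and the list of bonds that change. It could not see a single energy or a single distance from the calculation. The step as drawn:

`[C@H](/[CH:5]=[N:6]\c1ccc(F)cc1)(NC(C)=O)CC(=O)O.C1C[C@@H]([C:9]([OH:1])=O)[N:10](C1)[C:7]1CCOC[CH:2]=1>>[C@H:5]([C@@H:2]1/[C:7](=[N+:10]2/CCC[C@H]2[C:9]([O-:1])=O)CCOC1)([C@H](CC(O)=O)NC(C)=O)[NH:6]c1ccc(F)cc1`

The drawing shows an addition of a proline enamine to an imine.

Read the drawing the way you would read a scheme. In the substrate, C5 is double-bonded to N6, and N6 carries the fluorophenyl ring. The carbon next to C5 bears an acetamide group and a side chain that ends in a second carboxylic acid. In the enamine, C7 is double-bonded to C2 inside the oxygen-bearing ring, and C7 is also bonded to N10 of the proline ring. The carboxylic acid on that proline ring holds H1 on O1. In the product, C5-C2 is a new bond and H1 has left O1 for N6. C5-N6 and C7-C2 have each dropped to a single bond, and N10-C7 has risen to a double bond. The drawn product carries a plus charge on N10 and a minus charge on the carboxylate. Two bonds form and one breaks.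

The forecaster reasoned that charge separation would be costly in the gas phase. It reasoned that the proton should move with the carbon-carbon bond formation to keep the charges paired. The forecaster thought that N6 would gain electron density as C2 attacked, and that this should pull H1 toward it. Both H1-O1 and N6-H1 were expected to be short, with H1 somewhat closer to O1 because N6 would not have fully become an amine. For the energy, the forecaster reasoned that contact between the acid and the imine should offset much of the intrinsic electronic cost. The forecaster assumed that joining two flexible molecules into one tight cyclic structure would add an entropy penalty on top.

Now for the numbers.

A neural network potential named OrbMol v2 produced structures and energies.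

The measure is gas-phase free energy (298 K, 1 atm, low modes after Grimme), from the separate molecules.

The step comes out with a 21.0 kcal/mol barrier. A single starting conformer lies behind the barrier.

The blind guess of 17.0 kcal/mol for the barrier lies 4.0 kcal/mol under the calculated value.

Between the two sides of the equation stands a -1.1 kcal/mol reaction energy, between the separate, relaxed molecules of both sides.

Next, the saddle point itself, beginning with the carbon skeleton. The two carbons that end up joined appear with C5-C2 of length 2.32 Å in the transition state, and the product has C5-C2 of length 1.56 Å at the end of the path.

GFN2-xTB provided the bond orders, of Wiberg's kind.

On that measure the carbon framework shows C5-C2 with a bond order of 0.32 in the transition state, C7-C2 with a bond order of 1.40 and N10-C7 with a bond order of 1.35. The imine and the carboxyl group contribute C5-N6 with a bond order of 1.44 and O1-C9 with a bond order of 1.46. For the proton, the picture has N6-H1 with a bond order of 0.82 and H1-O1 with a bond order of 0.07.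

That leaves the two distances around H1. On the nitrogen side the optimised structures have N6-H1 at 1.02 Å at the path's end and N6-H1 at 1.04 Å at the transition state.

The guess of 1.33 Å for N6-H1 is 0.29 Å longer than the calculated value.

The oxygen side comes in with an H1-O1 separation of 0.97 Å at the path's reactant end and H1-O1 at 1.76 Å at the saddle.

The forecast of 1.17 Å for H1-O1 is 0.59 Å shorter than the calculated value. The potential was built to copy ωB97M-V in def2-TZVPD. To match DFT on steps of this kind, the energy of the saddle point was lowered by three tenths of a kcal/mol. A hydrogen bond that is not drawn joins a hydroxyl hydrogen of the substrate to O1 at the end.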